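Which bonds change when this nitrone and this alkyne react, and how high is the barrier?

The ring of atoms in which the bonds change has five members at the saddle point, and its atoms carry labels in this reaction: `C1CC1[N+:3](=[CH2:8])[O-:4].COC[C:6]#[CH:7]>>COC[C:6]1=[CH:7][O:4][N:3](C2CC2)[CH2:8]1`.

The step drawn here, read from left to right, is a 1,3-dipolar cycloaddition of a nitrone to an alkyne.

Take the nitrone, `[CH2:8]=[N+:3]([O-:4])C1CC1`, by itself. Its nitrogen, N3, carries a positive formal charge and has three neighbours. O4 is joined to it by a single bond and carries a negative formal charge. C8 is a methylene carbon with two hydrogens, joined to N3 by a double bond. The third neighbour is a cyclopropyl group, a three-membered carbon ring, which stays on N3 throughout the step as drawn.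

The alkyne, `[CH:7]#[C:6]COC`, has its triple bond between C6 and C7. C7 is the terminal carbon and bears one hydrogen. C6 bears a methoxymethyl group: a methylene carbon joined to an ether oxygen, which in turn bears a methyl group.

Three atoms of the ring at the saddle point come from the nitrone, namely C8, N3 and O4, and two come from the alkyne, namely C6 and C7.

Two bonds form. C8-C6 forms between the methylene carbon of the nitrone and the substituted carbon of the alkyne. O4-C7 forms between the oxygen of the nitrone and the terminal carbon of the alkyne. C8-N3 drops to a single bond. C6-C7, a triple bond in the alkyne, is a double bond in the product. N3 and O4 are joined by a single bond as drawn on both sides.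

What is new in the product, `COC[C:6]1=[CH:7][O:4][N:3](C2CC2)[CH2:8]1`, is a five-membered ring of one nitrogen, one oxygen and three carbons, with no formal charge on any atom. N3 bears the cyclopropyl group, C6 bears the methoxymethyl group, and C7 keeps its hydrogen.

B3LYP-D3(BJ)/def2-SVP for energies, geometries and harmonic frequencies alike, ideal gases at 298.15 K and 1 atm each; in this class two molecules meet at the saddle point, and barriers count from the separated molecules. Added here are the changes in zero-point energy and thermal enthalpy and the entropy term, which is minus the temperature times the change in entropy. A correction of +13.2 kcal/mol leads from 8.7 kcal/mol in electronic energy to 21.9 kcal/mol in free energy. Two molecules become one unit at the saddle point, so free motion turns into vibration: the entropy term alone comes to +12.5 kcal/mol. Four in five of 201 counted reactions of the class show a correction from +12.0 kcal/mol to +14.2 kcal/mol, median +13.1 kcal/mol; here it lies inside that range. Adding 13.1 kcal/mol to the electronic barrier of each of these reactions gave the one in free energy to within 1.1 kcal/mol in at least four cases in five: the margin to keep. 8.7 kcal/mol plus 13.1 kcal/mol makes 21.8 kcal/mol; computed: 21.9 kcal/mol; the gap, 0.1 kcal/mol, lies inside the margin.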